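The forecaster saw the drawn structures of this step, the bonds that change, the level and the medium, and it saw no number from the calculation. The step as drawn is `CN=[C:7]=[N:4]c1ccccc1Cl.C[C:9](=[O:5])[OH:6]>>C/N=[C:7](/[NH:4]c1ccccc1Cl)[O:5][C:9](C)=[O:6]`. The step drawn here, read from left to right, is an addition of a carboxylic acid to a carbodiimide over a ring of six, giving the O-acylisourea. Partner A is `CN=[C:7]=[N:4]c1ccccc1Cl`, which bears N4 and C7, and partner B is `C[C:9](=[O:5])[OH:6]`, which bears O5, O6, H6 and C9. Two bonds form, N4-H6 and C7-O5, and O6-H6 breaks.

What should happen at the atoms? The forecaster pictured one concerted, cyclic event. O5 should attack C7, and H6 should migrate from O6 to N4 in the same event. The forecaster reasoned that the cycle would be a comfortable one for the moving proton.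

How high should the barrier be? The forecaster reasoned that C7 should be strongly electrophilic between its two nitrogens. The forecaster argued that the chloroaryl group on N4 would make C7 more electrophilic still and N4 a weaker base. The forecaster judged that these effects should roughly cancel for the barrier. The forecaster reasoned that an uncatalyzed proton transfer coupled to carbon-oxygen bond formation should still cost energy.

How should the transition state look? The forecaster expected the attack on C7 to be underway and C7-O5 to be still long. The forecaster reasoned that the proton should have moved only partway toward N4, with O6-H6 stretched from its normal value. The forecaster argued that a new carbon-oxygen single bond and a new nitrogen-hydrogen bond should outweigh the loss of one cumulated double bond. The forecaster concluded that both bond changes should be partial at the saddle point, and that the transition state should be central.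

What does the climb cost? Barriers are counted from the separated molecules; unless something else is named they are given in electronic energy, in the gas phase, at ωB97M-V/def2-TZVP//B3LYP-D3(BJ)/def2-SVP. Between the two ends of the step, the calculation has a -16.8 kcal/mol reaction energy in electronic energy between the separate, relaxed molecules of the two sides at ωB97M-V/def2-TZVP//B3LYP-D3(BJ)/def2-SVP in the gas phase. A first figure for the climb is a 5.3 kcal/mol barrier in electronic energy above the separated molecules at B3LYP-D3(BJ)/def2-SVP in the gas phase. Split into its parts, the 18.7 kcal/mol of electronic energy to distort partner A, the 35.8 kcal/mol of electronic energy to distort partner B and the electronic interaction energy of -49.2 kcal/mol between them add up to the barrier of 5.3 kcal/mol in electronic energy above the separated molecules at B3LYP-D3(BJ)/def2-SVP in the gas phase. The electronic distortion energy of partner B at B3LYP-D3(BJ)/def2-SVP in the gas phase, 35.8 kcal/mol, is larger than that of partner A, 18.7 kcal/mol. The final figure is a 9.9 kcal/mol barrier in electronic energy above the separated molecules at ωB97M-V/def2-TZVP//B3LYP-D3(BJ)/def2-SVP in the gas phase. The blind forecast of 17.0 kcal/mol for the barrier in electronic energy above the separated molecules at ωB97M-V/def2-TZVP//B3LYP-D3(BJ)/def2-SVP in the gas phase lies 7.1 kcal/mol over the calculated value.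

What do the lengths look like at the saddle point? The bond that forms to N4 shows an N4-H6 distance of 1.19 Å at the transition state and then an N4-H6 distance of 1.02 Å at the product end of the path. The breaking bond begins with an O6-H6 distance of 0.99 Å at the reactant end of the path. The optimised transition state has an O6-H6 distance of 1.30 Å at the transition state. The forecast of 1.12 Å for O6-H6 is 0.18 Å shorter than the calculated value. The new carbon-oxygen bond ends with a C7-O5 distance of 1.41 Å at the product end of the path. At the saddle point the same bond stands at a C7-O5 distance of 2.01 Å at the transition state. The forecast of 1.95 Å for C7-O5 is 0.06 Å shorter than the calculated value and counts as a hit.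

Bond orders are Wiberg bond orders in the IAO basis and charges are IAO charges, at B3LYP-D3(BJ)/def2-SVP. Which way does charge move between the partners? In the computed structure, partner A has given up 0.15 e of charge at the transition state, and partner B has taken up 0.15 e of charge at the transition state. From the frontier orbitals comes a second statement: the gap from the HOMO of partner B to the LUMO of partner A at B3LYP-D3(BJ)/def2-SVP, 6.8 eV, is larger than the gap from the HOMO of partner A to the LUMO of partner B at B3LYP-D3(BJ)/def2-SVP, 6.3 eV.

How far has each bond come? The path has a single stage. For the two bonds drawn as forming, N4-H6 has made 56% of its change in bond order at the transition state, and C7-O5 has made 31% of its change in bond order. On the breaking side, O6-H6 has made 57% of its change in bond order. The bond order of N4-H6 at the transition state, 0.52, is larger than that of C7-O5, 0.28. At the transition state, C7-O5 is less advanced than N4-H6. Along the path N4-H6 and O6-H6 change together. The three forming and breaking bonds have made 48% of their change in bond order on average at the transition state, and the optimised structure has a synchronicity of 0.82 at the transition state. The blind forecast that the transition state would be central holds: this is a central transition state.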